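`c1ccc(O/[CH:6]=[CH:8]/[O:1][CH2:3][C:9]#[CH:5])cc1>>c1ccc(O[C@@H:6]([CH:5]=[C:9]=[CH2:3])[CH:8]=[O:1])cc1`

`CCOC(=O)/[CH:6]=[CH:8]/[O:1][CH2:3][C:9]#[CH:5]>>CCOC(=O)[C@H:6]([CH:5]=[C:9]=[CH2:3])[CH:8]=[O:1]`

The pair shown is made of two reactions of a single class: from left to right as drawn, a propargyl Claisen-type [3,3]-sigmatropic rearrangement to an allene each time.

The single change between the two structures is the group on C6: a phenoxy group in the phenoxy member, an ethoxycarbonyl group in the ethoxycarbonyl member. On the left-hand side of each reaction stands one molecule in which O1 joins C8 to C3; C8 is double-bonded to C6, and C3 carries the alkyne unit C9-C5, with C5 at its terminal position. On the right-hand side stands again one molecule: C8 is an aldehyde carbon, and C6 carries C8, a hydrogen and the allene chain C5, C9, C3, with C3 as its methylene end. In both members the new bond is C6-C5, and the bond that is lost is O1-C3. Along the chain, C8-O1 rises to a double bond, C6-C8 drops to a single bond, C3-C9 rises to a double bond, and C9-C5 drops from a triple to a double bond. The phenoxy group is attached through its oxygen, the ethoxycarbonyl group through its carbonyl carbon. On both sides of each reaction that attachment is directly to C6, an atom whose bonds change: an alkene carbon on the left-hand side, the carbon holding the new bond to C5 on the right-hand side.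

Structures are not part of the comparison: reactants and products are those optimised at B3LYP-D3(BJ)/def2-SVP for both levels; which member has the lower, that is the more negative, reaction energy is said only for differences above 1.0 kcal/mol; for both members the reaction energy is taken between the reactant and the product, each at its lowest located minimum, right-hand side less left-hand side; only the level changes; the reaction energies stay electronic and in the gas phase.

Taken at B3LYP-D3(BJ)/def2-SVP, the reaction energy is -25.3 kcal/mol in the phenoxy member's case and -15.9 kcal/mol in the ethoxycarbonyl member's; the difference comes to 9.4 kcal/mol, and the lower value belongs to the phenoxy member.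

At ωB97M-V/def2-TZVP, -24.5 kcal/mol is computed as the reaction energy of the phenoxy member, -15.7 kcal/mol as that of the ethoxycarbonyl member: a difference of 8.8 kcal/mol, and the phenoxy member lies lower.

On paper, the ethoxycarbonyl member's reaction forwards and the phenoxy member's backwards add up to an exchange, whose energy is the ethoxycarbonyl member's reaction energy less the phenoxy member's.

The phenoxy member's reaction energy shifts by +0.8 kcal/mol between B3LYP-D3(BJ)/def2-SVP and ωB97M-V/def2-TZVP; the ethoxycarbonyl member's shifts by +0.2 kcal/mol; that takes the difference from +9.4 kcal/mol to +8.8 kcal/mol: a change of 0.6 kcal/mol.

The count for this class covers 79 pairs built from 54 reactions: one reaction energy shifts by 0.8 kcal/mol and a pair's difference by 0.7 kcal/mol (median sizes); in eight pairs out of ten the difference changes by 1.4 kcal/mol at most; a lower member can be named at B3LYP-D3(BJ)/def2-SVP in 69 pairs: at ωB97M-V/def2-TZVP the same member is lower in 65, the other in none, and the call is too close in 4; that count includes this pair.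

If a further pair from the class is to be judged, carry the difference at B3LYP-D3(BJ)/def2-SVP over unchanged; eight times out of ten the difference at ωB97M-V/def2-TZVP lies within 1.4 kcal/mol of that; in 65 of the 69 ranked pairs the lower member stays the same; for a single reaction energy the median shift is 0.8 kcal/mol, above the difference's 0.7 kcal/mol yet under two times that; the counts compare one setting with the other and give no verdict on either level.

Carried over unchanged, this pair's difference would be off by 0.6 kcal/mol, within the 1.4 kcal/mol allowed; the phenoxy member stays the lower member, at B3LYP-D3(BJ)/def2-SVP and at ωB97M-V/def2-TZVP.

How often such an estimate holds was counted on some computed cases of the class; for further cases it may hold less often.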